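`Br/[CH:3]=[CH:8]/[CH:6]=[CH2:4].CNC(=O)[CH:2]=[CH2:5]`

Let us start with the bonds. Two new bonds have to be made: C4-C5 forms and C3-C2 forms. Nothing is broken outright. Read the rest off the drawn structures: C4-C6 drops to a single bond, C8-C3 drops to a single bond, C5-C2 drops to a single bond, and C6-C8 rises to a double bond.

Who are the partners? The diene is `Br/[CH:3]=[CH:8]/[CH:6]=[CH2:4]`, with bromine on C3. The alkene is `CNC(=O)[CH:2]=[CH2:5]`, and its amide group is attached to C2. You can see where that leads: in the product `CNC(=O)[C@H:2]1[C@@H:3](Br)[CH:8]=[CH:6][CH2:4][CH2:5]1`, C2 and C3 are neighbours in the new ring, one carrying the amide group and the other the bromine.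

What does the saddle point look like? The reacting atoms form a ring of six atoms there, the diene is s-cis, and the approach is endo. This saddle point and the minima on both sides were optimised at B3LYP-D3(BJ)/def2-SVP; every other level you will meet below is a single point on those structures.

Now you need an energy, and an energy needs a convention: what follows is electronic energy at B3LYP-D3(BJ)/def2-SVP in the gas phase wherever nothing else is named, with each barrier counted from the separated molecules. How high is the barrier, and how does the number differ when the level is changed?

Begin at the geometry's own level, where the calculation gives a barrier in electronic energy above the separated molecules at B3LYP-D3(BJ)/def2-SVP in the gas phase that comes to 8.6 kcal/mol. The product side comes with a -48.7 kcal/mol reaction energy in electronic energy between the separate, relaxed molecules of the two sides at B3LYP-D3(BJ)/def2-SVP in the gas phase.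

Next, swap only the basis set for another of like size. You then get a barrier in electronic energy above the separated molecules at B3LYP-D3(BJ)/6-31G(d)//B3LYP-D3(BJ)/def2-SVP in the gas phase that comes to 8.8 kcal/mol. As for the shift, set against B3LYP-D3(BJ)/def2-SVP, B3LYP-D3(BJ)/6-31G(d)//B3LYP-D3(BJ)/def2-SVP moves the barrier, counted from the separated molecules, by 0.2 kcal/mol, which counts as about the same, both in electronic energy in the gas phase.

What about the triple-zeta basis? Here the single points yield a barrier in electronic energy above the separated molecules at B3LYP-D3(BJ)/def2-TZVP//B3LYP-D3(BJ)/def2-SVP in the gas phase that comes to 13.1 kcal/mol. Set against B3LYP-D3(BJ)/def2-SVP, B3LYP-D3(BJ)/def2-TZVP//B3LYP-D3(BJ)/def2-SVP raises the barrier, counted from the separated molecules, by 4.5 kcal/mol, both in electronic energy in the gas phase. The reaction energy at this level is a -41.4 kcal/mol reaction energy in electronic energy between the separate, relaxed molecules of the two sides at B3LYP-D3(BJ)/def2-TZVP//B3LYP-D3(BJ)/def2-SVP in the gas phase.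

One level is left on our round. It returns a barrier in electronic energy above the separated molecules at M06-2X/def2-TZVP//B3LYP-D3(BJ)/def2-SVP in the gas phase that comes to 15.0 kcal/mol, along with a -46.9 kcal/mol reaction energy in electronic energy between the separate, relaxed molecules of the two sides at M06-2X/def2-TZVP//B3LYP-D3(BJ)/def2-SVP in the gas phase. Set against B3LYP-D3(BJ)/def2-SVP, M06-2X/def2-TZVP//B3LYP-D3(BJ)/def2-SVP raises the barrier, counted from the separated molecules, by 6.4 kcal/mol, both in electronic energy in the gas phase.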